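`O=[C:7]1[NH:3][CH2:5][C@@H:1]1O`

Two bonds have to break: C1-C7 and C5-N3. Nothing new has to form between fragments. The four-membered ring of `O=[C:7]1[NH:3][CH2:5][C@@H:1]1O` holds the carbonyl carbon C7, the nitrogen N3, the methylene carbon C5 and the hydroxyl-bearing carbon C1, joined in that sequence and closed back to C7.

What is left once the two bonds are gone? C7 keeps its oxygen and N3, giving `[NH:3]=[C:7]=O`. C1 keeps its hydroxyl group and C5, giving `[CH2:5]=[CH:1]O`. In the drawn structures C1-C5 rises to a double bond, and N3-C7 rises to a double bond as well. The whole change is `O=[C:7]1[NH:3][CH2:5][C@@H:1]1O>>O=[C:7]=[NH:3].O[CH:1]=[CH2:5]`.

Which atoms take part at the saddle point? They are C1, C7, N3 and C5, and there the reacting atoms form a ring of four atoms.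

Where do the structures come from? The saddle point and the minima on both sides of it were optimised at B3LYP-D3(BJ)/def2-SVP in the gas phase. Every other level named below is a single point on those same structures.

How high is the barrier at the geometry's own level, and where does the path end? A convention comes ahead of the answer: unless something else is named, an energy here is an electronic energy at B3LYP-D3(BJ)/def2-SVP in the gas phase, and a barrier is counted from the minimum at the reactant end of the path. For the ring opening the calculation finds a barrier in electronic energy above the minimum at the reactant end of the path at B3LYP-D3(BJ)/def2-SVP in the gas phase that comes to 50.1 kcal/mol. The two product molecules lie at a 3.2 kcal/mol reaction energy in electronic energy between the minima at the two ends of the path at B3LYP-D3(BJ)/def2-SVP in the gas phase.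

What does the dispersion term contribute? Leaving it out yields a barrier in electronic energy above the minimum at the reactant end of the path at B3LYP/def2-SVP//B3LYP-D3(BJ)/def2-SVP in the gas phase that comes to 50.6 kcal/mol. Set against the geometry's own level, at B3LYP-D3(BJ)/def2-SVP, in electronic energy, the D3(BJ) dispersion term moves the barrier, counted from the minimum at the reactant end of the path, by 0.6 kcal/mol, which counts as about the same. The accompanying end point is a 1.0 kcal/mol reaction energy in electronic energy between the minima at the two ends of the path at B3LYP/def2-SVP//B3LYP-D3(BJ)/def2-SVP in the gas phase.

What does the next level on the same structures say? The single points there produce a barrier in electronic energy above the minimum at the reactant end of the path at M06-2X/def2-TZVP//B3LYP-D3(BJ)/def2-SVP in the gas phase that comes to 53.0 kcal/mol. As for the shift, going from B3LYP-D3(BJ)/def2-SVP to M06-2X/def2-TZVP//B3LYP-D3(BJ)/def2-SVP, in electronic energy in the gas phase, raises the barrier, counted from the minimum at the reactant end of the path, by 3.0 kcal/mol. Beside it stands a 3.5 kcal/mol reaction energy in electronic energy between the minima at the two ends of the path at M06-2X/def2-TZVP//B3LYP-D3(BJ)/def2-SVP in the gas phase.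

And the last level? Its single points come out with a barrier in electronic energy above the minimum at the reactant end of the path at ωB97M-V/def2-TZVP//B3LYP-D3(BJ)/def2-SVP in the gas phase that comes to 52.4 kcal/mol. The end of the path is a 4.6 kcal/mol reaction energy in electronic energy between the minima at the two ends of the path at ωB97M-V/def2-TZVP//B3LYP-D3(BJ)/def2-SVP in the gas phase. Against the level of the geometry, going from B3LYP-D3(BJ)/def2-SVP to ωB97M-V/def2-TZVP//B3LYP-D3(BJ)/def2-SVP, in electronic energy in the gas phase, raises the barrier, counted from the minimum at the reactant end of the path, by 2.4 kcal/mol.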